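A first thought comes on seeing the structures of this step: `O=[C:9]1[C@H:6]2[CH:7]=[C:5](c3ccccc3)[C@@H:8]([O:2]1)[CH:1]=[C:4]2CO>>O=[C:9]=[O:2].OC[c:4]1[cH:6][cH:7][c:5](-c2ccccc2)[cH:8][cH:1]1`. The forecaster thought that the bridge made of C9 and O2 would leave as carbon dioxide. It reasoned that the six remaining carbons would become a benzene ring carrying the phenyl group and the hydroxymethyl group.

As drawn, from left to right, this step is a retro-Diels-Alder loss of carbon dioxide from the bicyclic adduct of a 2-pyrone and an alkyne.

The bonds that break, C6-C9 and C8-O2, start from the two bridgeheads, C6 and C8. The forecaster reasoned that the gain of a benzene ring and of carbon dioxide would make the step strongly exothermic. The forecaster concluded that the transition state should come early, with both breaking bonds stretched and still far from severed. The forecaster argued that C6-C9 would be a weak bond that would elongate readily as the carbonyl group straightened toward carbon dioxide. It reasoned that polar character would also help C8-O2 to stretch. The forecaster expected C6-C9 to be the more elongated of the two at the transition state. The forecaster assumed that the phenyl group on C5 and the hydroxymethyl group on C4 would stabilise the transition state a little and would lower the barrier slightly.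

Each of these claims needs a number of its own, and the sceptic begins with the shape of the path. Does one saddle point carry both bonds away? The path has a single stage, and its saddle point has a single imaginary frequency of 515i cm-1.

What has to be known next is the length of each breaking bond at both ends of the climb to that saddle point. The calculation has C6-C9 at 1.54 Å at the reactant end of the path, and the saddle point has C6-C9 at 1.70 Å at the transition state. The forecast of 2.25 Å for C6-C9 came out 0.55 Å too long.

And the bond to oxygen? The same structures give C8-O2 at 1.47 Å at the reactant end of the path, and then C8-O2 at 1.92 Å at the transition state. The forecast of 2.05 Å for C8-O2 came out 0.13 Å too long, which counts as a hit. The forecast that C6-C9 would be the more elongated of the two bonds does not hold.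

Lengths leave open how much of each bond still stands, so a second measure is needed. By bond order is meant the Wiberg bond order in the IAO basis, by charge the IAO charge. The saddle point carries a C6-C9 bond order of 0.70 at the transition state and a C8-O2 bond order of 0.46.

What of the carbons that are to form the benzene ring? C7-C5 and C4-C1 are the two bonds drawn double in the reactant, and the computed structure gives a C7-C5 bond order of 1.66 and a C4-C1 bond order of 1.67.

How far has each breaking bond come, then? C6-C9 has made 23% of its change in bond order, and C8-O2 has made 48% of its change in bond order. On average the two breaking bonds stand at 36% of their change in bond order. At the transition state, C6-C9 is less advanced than C8-O2.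

Does the motion across the saddle point tell the same thing? C6-C9 makes up 35% of the stretching of the two breaking bonds in the imaginary mode, and C8-O2 makes up 65% of the stretching of the two breaking bonds in the imaginary mode.

Now the position of the saddle point on the path. The blind forecast that the transition state would be early holds: the saddle point is early.

That leaves the energies, and the sceptic asks how much of the answer rests on the method. The level is B3LYP-D3(BJ)/def2-SVP in the gas phase and the energies are given in electronic energy, unless something else is named; a barrier is counted from the minimum at the reactant end of the path. Over the whole step the calculation has a reaction energy in electronic energy between the minima at the two ends of the path at B3LYP-D3(BJ)/def2-SVP in the gas phase that comes to -52.9 kcal/mol.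

How high is the climb? One answer is a barrier in electronic energy above the minimum at the reactant end of the path at B3LYP-D3(BJ)/6-31G(d)//B3LYP-D3(BJ)/def2-SVP in the gas phase that comes to 12.7 kcal/mol. A second answer is a barrier in electronic energy above the minimum at the reactant end of the path at M06-2X/6-311+G(d,p)//B3LYP-D3(BJ)/def2-SVP in the gas phase that comes to 19.0 kcal/mol. A third answer is a barrier in electronic energy above the minimum at the reactant end of the path at PBE0-D3(BJ)/def2-TZVP//B3LYP-D3(BJ)/def2-SVP in the gas phase that comes to 16.5 kcal/mol. The answer at the home level is a barrier in electronic energy above the minimum at the reactant end of the path at B3LYP-D3(BJ)/def2-SVP in the gas phase that comes to 13.6 kcal/mol. The blind forecast of 27.0 kcal/mol for the barrier in electronic energy above the minimum at the reactant end of the path at B3LYP-D3(BJ)/def2-SVP in the gas phase came out 13.4 kcal/mol too high.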